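The question: for `N#Cc1ccc(-[c:6]2[n:7][s:8][c:5](=O)[o:4]2)cc1>>N#Cc1ccc([C:6]#[N+:7][S-:8])cc1.O=[C:5]=[O:4]`, which bonds between the labelled atoms have to be made and broken, and what barrier does the calculation give for the step? The step drawn here, read from left to right, is a loss of carbon dioxide from a 1,3,4-oxathiazol-2-one to a nitrile sulfide.

Two bonds have to break, C6-O4 and S8-C5, and the drawing shows no new link between atoms that were unconnected in the reactant. C6-N7 and C5-O4 are ring bonds that stay in place, each with a new drawn bond order in the products. The reactant holds a five-membered ring. Going round it, the atoms are C6, N7, S8, C5 and O4, and O4 is joined back to C6. C6 bears a benzene ring, and that benzene ring carries a cyano group in the para position. The cyano group takes part in none of the drawn changes. C5 bears a carbonyl oxygen outside the ring, so it is bonded to S8, O4 and that oxygen. N7, S8 and O4 bear nothing beyond their two ring neighbours, and none of the reacting atoms bears hydrogen. The cut divides the ring into two fragments: C6, N7 and S8 stay with the benzene ring, while C5 leaves with O4 and the carbonyl oxygen. In the nitrile sulfide, C6-N7 is drawn as a triple bond, N7 carries a formal positive charge, and S8, now terminal, carries a formal negative charge. In carbon dioxide, C5 bears two double bonds, and C5-O4 is one of them.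

Gas phase, electronic energies, barriers from the reactant at its lowest located minimum; the geometries come from B3LYP-D3(BJ)/def2-SVP. From B3LYP/def2-SVP to B3LYP-D3(BJ)/def2-SVP this step's barrier goes from 35.1 kcal/mol to 34.9 kcal/mol: by -0.2 kcal/mol. In its class, 170 steps computed alike, the same change comes to -0.2 kcal/mol in the median and to between -0.4 kcal/mol and -0.1 kcal/mol in eight of ten: this step lies inside that span. Between B3LYP/def2-SVP and B3LYP-D3(BJ)/def2-SVP the class's median move is small, -0.2 kcal/mol: on a next step of this class computed alike it is the allowance that counts: 0.2 kcal/mol around the barrier at B3LYP/def2-SVP with the median added, as in eight of ten or more of these steps. For this step too the sum came within the allowance: 34.9 kcal/mol, 0.0 kcal/mol from its barrier at B3LYP-D3(BJ)/def2-SVP; taken as it is, the barrier at B3LYP/def2-SVP misses that at B3LYP-D3(BJ)/def2-SVP by 0.2 kcal/mol; this step is one of the 170 steps counted. B3LYP-D3(BJ)/def2-SVP puts this step's barrier too low: on the same geometries ωB97M-V/def2-TZVP gives 43.3 kcal/mol.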